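The two reacting molecules are `COC(=O)C[N+:6](=[CH2:3])[O-:7]` and `CC[C:9]#[CH:1]`. In the first, C3 is a bare methylene end, doubly bonded to the positively charged N6. N6 also bears the negatively charged O7 and a methylene group that carries the methyl ester. The ester group thus stands one atom away from N6 and on none of the three atoms C3, N6 and O7. In the second molecule, the triple bond joins C1, which carries only a hydrogen, to C9, which carries the ethyl group. Three atoms of the nitrone and two of the alkyne can close a five-membered ring, with two new bonds forming in the same step.

Two orientations are open, and they differ in which alkyne carbon meets which nitrone end. With the substituted carbon at oxygen, C3-C1 and O7-C9 form: `COC(=O)C[N+:6](=[CH2:3])[O-:7].CC[C:9]#[CH:1]>>CC[C:9]1=[CH:1][CH2:3][N:6](CC(=O)OC)[O:7]1`. With the substituted carbon at carbon, C3-C9 and O7-C1 form: `COC(=O)C[N+:6](=[CH2:3])[O-:7].CC[C:9]#[CH:1]>>CC[C:9]1=[CH:1][O:7][N:6](CC(=O)OC)[CH2:3]1`. In both products C3-N6 has dropped to a single bond, C1-C9 stands as a double bond, and N6 and O7 remain joined inside the five-membered ring.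

The forecaster reasoned that the carbon-carbon bond would be the more developed of the two forming bonds at the transition state. It reasoned that placing C9 at the oxygen end would therefore cost less. The forecaster mistook the nitrone carbon for the more nucleophilic end, which in a nitrone is the oxygen, and thought that this carbon would prefer the bare alkyne carbon. It argued that the oxygen would bond best to the alkyl-substituted carbon as the one that could better carry partial positive character. The forecaster expected that the path with the substituted carbon at oxygen would have the lower barrier. The forecaster guessed a figure for the gap between the two barriers too.

Unless something else is named, an energy here is an electronic energy at ωB97M-V/def2-TZVP on geometries from B3LYP-D3(BJ)/def2-SVP in the gas phase and a barrier is counted from the separated molecules. On the order of the two barriers, the blind forecast that the substituted carbon at oxygen path would have the lower barrier holds: the barrier in electronic energy above the separated molecules at ωB97M-V/def2-TZVP//B3LYP-D3(BJ)/def2-SVP in the gas phase on the substituted carbon at oxygen path, 10.2 kcal/mol, is lower than that on the substituted carbon at carbon path, 12.3 kcal/mol. The blind forecast of 2.0 kcal/mol for the gap by which the substituted carbon at oxygen path would lie below the other, both barriers taken in electronic energy above the separated molecules at ωB97M-V/def2-TZVP//B3LYP-D3(BJ)/def2-SVP in the gas phase, came out 0.1 kcal/mol too small, which counts as a hit.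

Each path passes through a transition state in which the reacting atoms form a ring of five atoms. The charges are IAO charges and the bond orders are of Wiberg's kind, in the IAO basis, at B3LYP-D3(BJ)/def2-SVP. The transition state is early in both paths. With the substituted carbon at oxygen, where C3-C1 and O7-C9 are the forming bonds, the transition state shows a synchronicity of 0.86 at the transition state of the substituted carbon at oxygen path. The charges there are -0.45 e on O7 at the transition state of the substituted carbon at oxygen path, -0.28 e on C1 and 0.03 e on C9. With the substituted carbon at carbon, where C3-C9 and O7-C1 are the forming bonds, the transition state shows a synchronicity of 0.92 at the transition state of the substituted carbon at carbon path. Its reacting atoms carry -0.43 e on O7 at the transition state of the substituted carbon at carbon path, -0.07 e on C9 and -0.18 e on C1.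

The substituted carbon at oxygen path is favoured over the substituted carbon at carbon path, of the paths computed. In numbers, the barrier in electronic energy above the separated molecules at ωB97M-V/def2-TZVP//B3LYP-D3(BJ)/def2-SVP in the gas phase of the substituted carbon at oxygen path lies 2.1 kcal/mol below that of the substituted carbon at carbon path.

Set side by side, the two transition states can be compared on synchronicity: the synchronicity at the transition state of the substituted carbon at carbon path, 0.92, is larger than that at the transition state of the substituted carbon at oxygen path, 0.86. The two paths are about the same in the mean share of their change in bond order that the two forming bonds have made and the charge on C3, all at the transition state. Beyond the saddle points stand the two ring products, and the reaction energy in electronic energy between the separate, relaxed molecules of the two sides at ωB97M-V/def2-TZVP//B3LYP-D3(BJ)/def2-SVP in the gas phase on the substituted carbon at carbon path, -52.0 kcal/mol, is higher than that on the substituted carbon at oxygen path, -55.4 kcal/mol. The same two transition states also give a second pair of barriers: the barrier in electronic energy above the separated molecules at B3LYP-D3(BJ)/def2-SVP in the gas phase on the substituted carbon at oxygen path, 4.7 kcal/mol, is lower than that on the substituted carbon at carbon path, 6.5 kcal/mol.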